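Start with what sits around the reacting atoms in the drawing: `CC/[N:1]=[C:6](\C)[N:8](C)[C:7](=O)COC(C)=O>>CC[N:1](/[C:6](C)=[N:8]/C)[C:7](=O)COC(C)=O`. As drawn, from left to right, this step is a 1,3-shift of an acyl group between the two nitrogens of an amidine. In the reactant, N1 carries an ethyl group and stands double-bonded to C6. C6 is the amidine carbon: beyond its two nitrogens it carries one methyl group. N8 is joined to C6 by a single bond and carries two groups of its own, a methyl group and the acyl carbon C7. So N8 has three carbon neighbours and no hydrogen, and N1 has two carbon neighbours. C7 is a carbonyl carbon, with its oxygen double-bonded and a methylene group as its third neighbour. That methylene group carries an oxygen, and this oxygen is the alcohol side of an acetate ester, so the molecule holds two carbonyl groups. The ester, the methylene group, the ethyl group and the methyl groups on C6 and N8 stand unchanged on both sides of the drawing. Between the two sides, one bond forms and one breaks. The new bond is C7-N1, and C7-N8 is lost. Two further bonds change in the drawing: N8-C6 rises to a double bond and C6-N1 drops to a single bond. What is new in the product is the acylated N1, which now bears the ethyl group, C7 and C6, and the N8 that now bears its methyl group and a double bond to C6. Geometries from B3LYP-D3(BJ)/def2-SVP; on them electronic energies in the gas phase, barriers from the reactant at its lowest located minimum. -1.8 kcal/mol: by so much this step's barrier moves from B3LYP/def2-SVP, 28.3 kcal/mol, to B3LYP-D3(BJ)/def2-SVP, 26.5 kcal/mol. Over 49 steps of the class, computed alike, that change has a median of +0.1 kcal/mol; its middle eight tenths run from -0.8 kcal/mol to +0.8 kcal/mol: this step lies under the lower end of that span. The class's median move, +0.1 kcal/mol, is small: what counts on a next step of this class computed alike is the allowance: the barrier at B3LYP/def2-SVP with the median added came within 0.9 kcal/mol of the barrier at B3LYP-D3(BJ)/def2-SVP in eight of ten or more of these steps. For this step the sum is 28.4 kcal/mol and the barrier at B3LYP-D3(BJ)/def2-SVP 26.5 kcal/mol: 1.9 kcal/mol apart, outside the allowance; without the median added the miss is 1.8 kcal/mol; this step is itself among the 49 steps counted.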